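How far have the two new bonds come by the time this pair reaches its transition state? I start from the drawing: `CC(=O)[C:6]#[N+:7][N-:1]C.FC(F)(F)[C:3]#[N:9]>>CC(=O)[c:6]1[n:7][n:1](C)[c:3](C(F)(F)F)[n:9]1`. As drawn, from left to right, this step is a 1,3-dipolar cycloaddition of a nitrile imine to a nitrile. Partner A is `C[N-:1][N+:7]#[C:6]C(C)=O`, which bears N1, C6 and N7, and partner B is `[N:9]#[C:3]C(F)(F)F`, which bears C3 and N9.

Now I read the atoms. C6 carries the acetyl group. N1 carries a methyl group. C3 carries the trifluoromethyl group. Each partner is drawn with a triple bond: C6-N7 in partner A and N9-C3 in partner B. I need two new links. C6-N9 forms. N1-C3 forms. No bond is lost outright in the drawing. The product is a five-membered ring.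

That leaves me with open questions. Does one new bond go ahead of the other? Which partner gives electrons? What does each partner pay to bend? I take them one at a time.

Geometry comes next. The optimised transition state has 2.31 Å for C6-N9 and 2.16 Å for N1-C3 at the transition state. It also has a single imaginary frequency of 244i cm-1. I want the path as a whole now. Along the path N1-C3 and C6-N9 change together, and the path runs in one stage.

How far has each bond travelled? I need a measure for that. Bond orders are Wiberg bond orders in the IAO basis and charges are IAO charges, at B3LYP-D3(BJ)/def2-SVP. C6-N9 has covered 14% of the way to its product bond order at the transition state. N1-C3 has covered 18% of the way to its product bond order. I take the position on the path from that. The saddle point is early. The two drawn triple bonds still stand at a bond order of 2.06 for C6-N7 at the transition state and a bond order of 2.65 for N9-C3.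

Now the direction of electron flow. At this point partner A has given up 0.14 e of charge at the transition state, and partner B has taken up 0.14 e of charge at the transition state. The frontier orbitals speak to the same question. The gap from the HOMO of partner A to the LUMO of partner B at B3LYP-D3(BJ)/def2-SVP, 5.6 eV, is smaller than the gap from the HOMO of partner B to the LUMO of partner A at B3LYP-D3(BJ)/def2-SVP, 9.2 eV.

I turn to the energies. The level is ωB97M-V/def2-TZVP//B3LYP-D3(BJ)/def2-SVP in the gas phase and the energies are given in electronic energy, unless something else is named; a barrier is counted from the separated molecules. What does the bending cost? In the calculation, the electronic distortion energy of partner B at B3LYP-D3(BJ)/def2-SVP in the gas phase, 4.5 kcal/mol, is smaller than that of partner A, 11.9 kcal/mol. Next comes an electronic interaction energy of -18.6 kcal/mol between the two distorted partners at the transition state at B3LYP-D3(BJ)/def2-SVP in the gas phase.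

How high is the climb from the separated pair? The calculation gives a barrier in electronic energy above the separated molecules at ωB97M-V/def2-TZVP//B3LYP-D3(BJ)/def2-SVP in the gas phase that comes to 2.8 kcal/mol. And where does the step end? Once the ring is closed, the step ends at a -92.5 kcal/mol reaction energy in electronic energy between the separate, relaxed molecules of the two sides at ωB97M-V/def2-TZVP//B3LYP-D3(BJ)/def2-SVP in the gas phase.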